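`FC(F)(F)c1ccc(/[CH:8]=[O+:2]/[BH3-:5])cc1`

Make H5-C8, break B5-H5: those are the two bonds to keep an eye on in this step, `FC(F)(F)c1ccc(/[CH:8]=[O+:2]/[BH3-:5])cc1>>FC(F)(F)c1ccc([CH2:8][O:2][BH2:5])cc1`.

As drawn, from left to right, this step is a hydride shift from boron to carbon in the Lewis adduct of a borane and a carbonyl compound.

On the left sits a single molecule: a benzaldehyde with a trifluoromethyl group para to the carbonyl carbon C8, its carbonyl oxygen O2 tied to the boron B5. That boron carries three hydrogens, H5 among them. The drawing gives B5 a formal minus charge and O2 a formal plus charge. C8 has one hydrogen, a bond to the benzene ring and a double bond to O2. On the right sits again a single molecule, a benzyl oxyborane. C8 is a methylene carbon here, holding its original hydrogen and the former H5 besides the ring. The new bond is H5-C8, and B5-H5 is gone: H5 passes from boron to carbon. The C8-O2 bond drops to a single bond. O2 stands between C8 and B5, with a single bond to each. B5 has two hydrogens and O2 as its three neighbours. Neither O2 nor B5 carries a formal charge on the right.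

Electronic energies in the gas phase are used throughout; the geometries come from B3LYP-D3(BJ)/def2-SVP and stay the same at both levels; reaction energies are differences between the reactant and the product, each at its lowest located minimum.

At B3LYP-D3(BJ)/def2-SVP this step's reaction energy is -33.2 kcal/mol; at B3LYP-D3(BJ)/def2-TZVP it is -32.9 kcal/mol: a shift of +0.3 kcal/mol.

For this class (253 counted steps), the shift has its median at +1.1 kcal/mol; +0.3 kcal/mol to +1.5 kcal/mol holds eight of ten; this step, one of those counted, lies at the lower end of that span.

With a further step of this class in hand, the class's rule gives that step's reaction energy at B3LYP-D3(BJ)/def2-TZVP as the one at B3LYP-D3(BJ)/def2-SVP plus 1.1 kcal/mol, allowing 0.8 kcal/mol (how far that span reaches from its median); what the margin covers is the shift's spread among the counted steps, not the error of either level.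

On this step: -33.2 kcal/mol plus 1.1 kcal/mol gives -32.1 kcal/mol; the value computed at B3LYP-D3(BJ)/def2-TZVP is -32.9 kcal/mol, 0.8 kcal/mol away, inside the margin.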